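Which bonds change in the reaction `O=c1o[cH:1][c:5](-c2ccccc2)[cH:8][cH:7]1.FC(F)[C:4]#[CH:3]>>O=C1O[C@@H:1]2[C:5](c3ccccc3)=[CH:8][C@H:7]1[C:4](C(F)F)=[CH:3]2`, and what barrier does the calculation give for it? The step drawn here, read from left to right, is a Diels-Alder reaction of a 2-pyrone with an alkyne. The bonds to be made are C7-C4 and C1-C3, and none has to be broken. The other changes are changes of order between carbon atoms that are already bonded. C7-C8 drops to a single bond, C5-C1 drops to a single bond, C8-C5 rises to a double bond, and the C4-C3 triple bond drops to a double bond.

The pyrone `O=c1[cH:7][cH:8][c:5](-c2ccccc2)[cH:1]o1` is a six-membered ring of the ring oxygen, the carbonyl carbon, C1, C5, C8 and C7. Its diene is the chain of these four labelled carbons, drawn with double bonds at C5-C1 and C7-C8 and a single bond at C8-C5. C1 bears a hydrogen and the ring oxygen. C7 bears a hydrogen and the carbonyl carbon. C5 carries the phenyl group, and C8 carries a hydrogen. In the alkyne `[CH:3]#[C:4]C(F)F`, C3 is the terminal carbon with its hydrogen, and C4 carries the difluoromethyl group. The two ends of the diene take up the two alkyne carbons: C7 bonds to C4, and C1 bonds to C3.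

The product `O=C1O[C@H:1]2[CH:3]=[C:4](C(F)F)[C@@H:7]1[CH:8]=[C:5]2c1ccccc1` has a new six-membered carbocycle, C1, C5, C8, C7, C4 and C3. C1 and C7 are now bridgeheads, each bearing a hydrogen. Three bridges join them: the ester group, the phenyl-bearing alkene and the alkene with the difluoromethyl group.

Electronic energies in the gas phase, barriers from the separated molecules; both levels on geometries from B3LYP-D3(BJ)/def2-SVP. This step's barrier reads 14.0 kcal/mol at B3LYP-D3(BJ)/def2-SVP and 18.2 kcal/mol at ωB97M-V/def2-TZVP, a move by +4.2 kcal/mol. Over 163 steps of the class, computed alike, that change has a median of +4.7 kcal/mol; its middle eight tenths run from +4.0 kcal/mol to +7.1 kcal/mol: this step lies inside that span. In eight of ten or more of these steps the class's median, added to the barrier at B3LYP-D3(BJ)/def2-SVP, gave the barrier at ωB97M-V/def2-TZVP to within 2.4 kcal/mol: on a next step of the class computed alike allow for that much. On this step itself 14.0 kcal/mol with the median added gives 18.7 kcal/mol, 0.5 kcal/mol from the 18.2 kcal/mol at ωB97M-V/def2-TZVP: within that allowance; with nothing added the two barriers lie 4.2 kcal/mol apart; this step is one of the 163 steps counted.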